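The forecaster in this case was given the two structures, the bonds that change, the level of theory, the medium and the question; it was given no number from the calculation. Structures of this kind show what is joined to what, and they carry no energy and no geometry of a saddle point. The step as drawn is `C[C:8]([CH3:2])=[CH:6]/[C:1](C)=[N:3]/c1cccc(Cl)c1>>C[C:8](=[CH2:2])/[CH:6]=[C:1](/C)[NH:3]c1cccc(Cl)c1`.

The step drawn here, read from left to right, is a [1,5] sigmatropic shift of hydrogen from a methyl group, cis to the imine carbon and facing the lone pair of nitrogen, to the nitrogen of a 1-azadiene, giving a dienamine.

On the left, H2 stands on C2, a methyl carbon attached to C8. C8 carries a second methyl group and is double-bonded to C6. C6 is joined to C1, the imine carbon, which bears a methyl group of its own and is double-bonded to N3. N3 carries a chlorophenyl ring. On the right, the former H2 stands on N3. Read across the arrow, H2-C2 breaks and H2-N3 forms. C2-C8 rises to a double bond and C6-C1 rises to a double bond, while C8-C6 drops to a single bond and C1-N3 drops to a single bond.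

From these drawings the forecaster built its case in a few moves. The forecaster mistook H2-C2 for an ordinary, unactivated bond to a methyl hydrogen, with no special weakening, when it is in fact allylic and so weakened. It reasoned that the chlorine-bearing aryl ring would leave N3 only mildly basic, and that this should neither strongly lower nor raise the barrier. The forecaster reasoned that the reactant and the product were both conjugated, and it expected the two ends to lie close in energy. It concluded that the transition state should stand near the middle of the path, with H2 shared almost equally between C2 and N3. The forecaster expected both bonds to H2 to be clearly stretched at that point, and it expected H2-N3 to be somewhat the shorter of the two. The forecaster assumed a concerted shift without strong polarization, and it expected a free-energy barrier to match.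

The calculation can be taken item by item, beginning with the geometry. The saddle point has a single imaginary frequency of 1764i cm-1. On the carbon side, the reactant end of the path has H2-C2 measuring 1.10 Å at the reactant end of the path, and the transition state has H2-C2 measuring 1.39 Å at the transition state. The forecast of 1.40 Å for H2-C2 is 0.01 Å longer than the calculated value and counts as a hit. On the nitrogen side, the product end of the path has H2-N3 measuring 1.02 Å at the product end of the path, and the transition state has H2-N3 measuring 1.31 Å at the transition state. The forecast of 1.35 Å for H2-N3 is 0.04 Å longer than the calculated value and counts as a hit.

Lengths alone leave open how far the electrons have moved, and bond orders take up that question. By bond order is meant the Wiberg bond order in the IAO basis, by charge the IAO charge, at B3LYP-D3(BJ)/def2-SVP. The two bonds to the migrating atom show a bond order of 0.44 for H2-N3 at the transition state and a bond order of 0.45 for H2-C2. In the chain, the bonds gaining order show a bond order of 1.32 for C2-C8 and a bond order of 1.32 for C6-C1. The bonds losing order show a bond order of 1.45 for C8-C6 and a bond order of 1.46 for C1-N3. Counted as progress, H2-N3 has made 50% of its change in bond order, and H2-C2 has made 54% of its change in bond order. On average the two forming and breaking bonds stand at 52% of their change in bond order, and the calculation assigns a synchronicity of 0.97 at the transition state.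

Turning to where the saddle point stands on the path, the blind forecast that the transition state would be central holds: the saddle point is central. H2-C2 and H2-N3 are about equally far along at the transition state. Along the path the bonds change in one stage. The motion across the saddle point divides in its own way: H2-N3 makes up 53% of the stretching of the two forming and breaking bonds in the imaginary mode, and H2-C2 makes up 47% of the stretching of the two forming and breaking bonds in the imaginary mode.

The charges on the three atoms at the centre of the shift are best read in pairs. The migrating atom has a charge of 0.16 e on H2 at the reactant end of the path, then a charge of 0.22 e on H2 at the transition state. The carbon it leaves has a charge of -0.39 e on C2 at the reactant end of the path, then a charge of -0.46 e on C2 at the transition state. The nitrogen it reaches has a charge of -0.29 e on N3 at the reactant end of the path, then a charge of -0.26 e on N3 at the transition state.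

Energies remain, and their convention needs stating first: here the level is B3LYP-D3(BJ)/def2-TZVP//B3LYP-D3(BJ)/def2-SVP in the gas phase, energies are told in free energy (harmonic, 1 atm) and a barrier is measured from the minimum at the reactant end of the path, save where something else is named. The two ends of the step are separated by a reaction energy that comes to 5.6 kcal/mol between the minima at the two ends of the path, in free energy (harmonic, 1 atm) at B3LYP-D3(BJ)/def2-TZVP//B3LYP-D3(BJ)/def2-SVP in the gas phase. At this level the two ends lie further apart in energy than the forecaster expected. The surrounding medium is the next item. Going from the gas phase to the SMD (solvation model based on density) continuum model of toluene at B3LYP-D3(BJ)/def2-SVP, in electronic energy, moves the barrier, counted from the reactant at its lowest located minimum, by 0.3 kcal/mol: the two values count as about the same. Going from the gas phase to the SMD (solvation model based on density) continuum model of acetonitrile at B3LYP-D3(BJ)/def2-SVP, in electronic energy, moves the barrier, counted from the reactant at its lowest located minimum, by 0.5 kcal/mol: the two values count as about the same. For the climb itself, one set of structures, the saddle point and the minima on both sides as optimised at B3LYP-D3(BJ)/def2-SVP, gives a barrier in free energy (harmonic, 1 atm) above the minimum at the reactant end of the path in the gas phase of 23.0 kcal/mol at B3LYP-D3(BJ)/def2-SVP, 26.4 kcal/mol at M06-2X/def2-TZVP, 22.4 kcal/mol at PBE0-D3(BJ)/def2-TZVP, 26.3 kcal/mol at ωB97X-D/6-311+G(d,p) and 24.7 kcal/mol at B3LYP-D3(BJ)/def2-TZVP. The blind forecast of 33.0 kcal/mol for the barrier in free energy (harmonic, 1 atm) above the minimum at the reactant end of the path at B3LYP-D3(BJ)/def2-TZVP//B3LYP-D3(BJ)/def2-SVP in the gas phase lies 8.3 kcal/mol over the calculated value.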